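We begin with what surrounds the reacting atoms in `c1(c([c:7]c(cc1)[C@@H]1OC(c2ccc(cc2)F)=NN1C(C)=O)OC[CH:8]=[CH2:1])OC>>c1c(c2[c:7](c(c1)[C@H]1N(N=C(c3ccc(cc3)F)O1)C(C)=O)[CH2:1][CH:8]CO2)OC`. C7 is the radical carbon of the benzene ring. One neighbour of C7 carries the oxygen of the allyl group, and the other carries a five-membered ring holding one oxygen and two nitrogens. Along the tether, that oxygen is joined to a methylene, then to C8, and C1 is the terminal alkene carbon. C1-C7 has to form and C1-C8 drops to a single bond, and the product carries its radical centre at C8. The change drawn is a closure of a six-membered ring by an aryl radical at an allyl group.

From the structures, one would expect a very reactive radical with its unpaired electron in an in-plane orbital of high s character. The forecaster reasoned that trading a carbon-carbon pi bond for a strong aryl-carbon bond would make the step strongly exothermic. It expected an early transition state with a long forming bond, slightly tighter than in an intermolecular case because of the tether. The forecaster reasoned that the tether would add some cost to the intrinsic barrier of addition. It reasoned that rotation about the aryl-oxygen and oxygen-methylene bonds would cost a little more. The neighbouring five-membered ring might hinder approach slightly, and the forecaster judged that an early transition state would limit this.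

Now we look at the transition state. The optimised structure has a C1-C7 separation of 2.38 Å in the transition state and C1-C8 at 1.34 Å at the transition state. The guess of 2.32 Å for C1-C7 came out 0.06 Å too short. The reactant has C1-C8 measuring 1.32 Å in the path's first minimum. The product has C1-C7 at 1.51 Å at the end of the path and C1-C8 at 1.48 Å at the path's product end.

We can turn to the energies. For these, numbers mean gas-phase electronic energy, counted from the starting minimum. The origin of both energies and geometries is OrbMol v2, a neural network potential. How high is the climb? The computation shows a barrier of 6.7 kcal/mol. The blind guess of 8.5 kcal/mol for the barrier turned out 1.8 kcal/mol too high. And where does the step come out? We arrive at a -38.5 kcal/mol reaction energy from start to end of the path. The path was traced from one initial conformer. The potential approximates ωB97M-V with def2-TZVPD.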